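Which bonds does the step `C[B:9](C)[O:5][CH:1]=[CH2:8].C=C[CH:2]=[O:4]>>C=C[C@@H:2]([CH2:8][CH:1]=[O:5])[O:4][B:9](C)C` make and break, what stands at its reacting atoms, and what does the calculation give for it?

The step drawn here, read from left to right, is an aldol addition of a boron enolate to an aldehyde over a ring of six in which boron passes from the enolate's oxygen to the aldehyde's.

C8-C2 forms, B9-O4 forms and O5-B9 breaks. In the same step C1-O5 rises to a double bond, C8-C1 drops to a single bond and O4-C2 drops to a single bond.

The left side holds two molecules. The enolate `[CH2:8]=[CH:1][O:5][B:9](C)C` has B9 bonded to O5 and to two methyl groups, and O5 bonded to C1. C1 carries one hydrogen and a double bond to C8, a methylene end with two hydrogens. The aldehyde `C=C[CH:2]=[O:4]` has C2 doubly bonded to O4, with one hydrogen and a vinyl group on C2.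

The right side is one molecule, `C=C[C@@H:2]([CH2:8][CH:1]=[O:5])[O:4][B:9](C)C`. In it C2 is a stereocentre, drawn in one configuration, and bears a hydrogen, the vinyl group, O4 and C8. O4 links C2 to B9, which bears the two methyl groups. C8 is a methylene between C2 and C1, and C1 is the carbon of a new aldehyde group, with O5 as its oxygen. Five carbons of this molecule form one unbranched chain, with the vinyl group at one end and C1 at the other.

Electronic energies in the gas phase are used throughout; the geometries come from B3LYP-D3(BJ)/def2-SVP and stay the same at both levels; by reaction energy is meant the difference between the separate, relaxed molecules of the two sides. This step's reaction energy is -24.0 kcal/mol at B3LYP-D3(BJ)/def2-SVP and -19.1 kcal/mol at B3LYP-D3(BJ)/def2-TZVP: a shift of +4.9 kcal/mol. Within the class, over 54 counted steps, the same change of level shifts the reaction energy by +4.9 kcal/mol in the median, by +3.9 kcal/mol to +5.6 kcal/mol in eight of ten; this step is among those counted and lies inside that span. Given a further step of the class, add 4.9 kcal/mol to its reaction energy at B3LYP-D3(BJ)/def2-SVP to estimate the one at B3LYP-D3(BJ)/def2-TZVP, with a margin of 1.0 kcal/mol, as far as that span reaches from the median; it is the shift's spread that the margin measures: how near either level comes to the true value is another matter. Worked on this step, -24.0 kcal/mol plus 4.9 kcal/mol makes -19.1 kcal/mol: the value at B3LYP-D3(BJ)/def2-TZVP, to the tenth.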